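`CO/[CH:1]=[CH:3]/[CH:4]=[CH2:7].C=C[CH:6]=[O:8]`

The bonds to be made and broken lie between the labelled atoms C1, C3, C4, C6, C7 and O8 of the reaction as drawn: `CO/[CH:1]=[CH:3]/[CH:4]=[CH2:7].C=C[CH:6]=[O:8]>>C=C[C@@H:6]1[CH2:7][CH:4]=[CH:3][C@H:1](OC)[O:8]1`. As drawn, from left to right, this step is a hetero-Diels-Alder reaction of a diene with a heterodienophile. The left side holds two molecules. The diene is a butadiene chain running C1, C3, C4, C7, with double bonds between C1 and C3 and between C4 and C7; C7 is its methylene end, and C1, the opposite end, carries a methoxy group. The double bond between C1 and C3 is drawn trans. The heterodienophile is propenal, with its aldehyde carbon C6 double-bonded to O8 and a vinyl group on C6. The right side holds one molecule, a six-membered ring containing one oxygen atom. Two bonds form: C7-C6 joins the methylene end of the diene to the aldehyde carbon, and C1-O8 joins the opposite end of the diene to the aldehyde oxygen. No atom leaves either molecule, and no pair of bonded atoms ends up apart. C3-C1 drops to a single bond, C7-C4 drops to a single bond and C6-O8 drops to a single bond, while C4-C3 rises to a double bond, the one double bond of the ring. In the product C1 holds two oxygen atoms, O8 in the ring and the methoxy oxygen. C1 and C6 are stereocentres, each drawn with a defined configuration. Both reaction energies are differences between the separate, relaxed molecules of the two sides, product side less reactant side; throughout this class two molecules become one; everything here is at B3LYP-D3(BJ)/def2-SVP in the gas phase, the geometries and harmonic frequencies too. For this step the calculation gives a reaction energy of -23.5 kcal/mol in electronic energy and of -18.7 kcal/mol with zero-point energy: its correction is +4.8 kcal/mol. The correction is a change in zero-point energy, the energy that every vibration keeps even at absolute zero: two molecules end as one, so free motion has turned into further vibrations, and the product side holds more zero-point energy. Leaving the class aside and counting all 22,029 computed steps in which two molecules become one, none larger than 28 non-hydrogen atoms, the median correction is +4.5 kcal/mol, four in five from +3.4 kcal/mol to +5.6 kcal/mol; for a similar step of a class not counted here: add 4.5 kcal/mol to its electronic reaction energy; margin 1.1 kcal/mol. That count is mostly of cycloadditions, though, and a whole class of any kind can lie outside its margin. For the 648 steps counted in this class alone the correction has a median of +5.0 kcal/mol and spans +3.4 kcal/mol to +5.7 kcal/mol in four cases of five; this step lies inside that range. On a further step of the class the estimate of the reaction energy with zero-point energy is its electronic reaction energy plus 5.0 kcal/mol, give or take 1.6 kcal/mol, as far as that range reaches from the median; the two margins come from how far the corrections scatter; the error of the level itself is in neither. For this step the count of molecules alone leads to -19.0 kcal/mol, the calculation to -18.7 kcal/mol: a gap of 0.3 kcal/mol, inside the count's margin of 1.1 kcal/mol. By the class's rule the estimate is -23.5 kcal/mol plus 5.0 kcal/mol, or -18.5 kcal/mol: a gap of 0.2 kcal/mol to the computed -18.7 kcal/mol, inside that rule's margin of 1.6 kcal/mol; the nearer estimate is the class's.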